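Look first at the groups around the reacting atoms in this drawing: `C(F)(CO[C@](c1c(C(O)=O)c(ccc1N1CCC(CC1)O)N1CCC(CC1)O)([O-:7])[NH2+:4]CCC)(F)F.c1[nH:2][c:3](ccc1)=[O:6]>>N1(c2c(c(C(=O)O)c(N3CCC(CC3)O)cc2)[C@]([OH:7])(OCC(F)(F)F)[NH:4]CCC)CCC(O)CC1.c1ccc[n:2][c:3]1[OH:6]`. On the left, in the substrate, N4 carries a positive charge, a propyl group, H4 and one more hydrogen, and it is bonded to a carbon that also holds O7 with its negative charge. That same carbon bears a trifluoroethoxy group and a benzene ring. The ring has a carboxylic acid group on one neighbouring carbon and a hydroxypiperidine nitrogen on the other, and a second hydroxypiperidine sits further round. What does the partner bring? In the pyridone, N2 carries H2 and stands next to C3, and C3 holds O6 as a carbonyl oxygen.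

What has to change? Two bonds form, O7-H2 and H4-O6. Two break, N4-H4 and N2-H2. Between the two sides, O6-C3 becomes a single bond. The drawing shows a proton relay by way of 2-pyridone which converts a zwitterionic tetrahedral adduct into the neutral one.

What should you expect from the structures alone? The forecaster reasoned that separated charges should be very unfavourable, so that neutralising them should be strongly downhill. It concluded that such a transfer between well-positioned partners should have a low barrier. It judged that zero-point and thermal corrections might almost remove that barrier. And the two protons? The forecaster assumed that H4 would shift onto O6 only after the pyridone had begun to lose H2 and O6 had gained negative charge. H2 should therefore be further along, though strong coupling of the charges should keep H4 close behind. The forecaster pictured N2-H2 as clearly stretched, with H2 roughly shared between N2 and O7. H4 would be moving toward O6 while it stayed closer to N4 than a finished bond would allow.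

Now the calculation. In the reactants you find N2-H2 measuring 1.05 Å in the path's first minimum and N4-H4 measuring 1.05 Å at the path's start. Bond orders are of Wiberg's kind, computed with GFN2-xTB. How do the two breaking bonds compare at the transition state? N2-H2 in the transition structure, 1.34 Å, is longer than N4-H4, 1.12 Å. And the two forming bonds? H4-O6 at the saddle point, 1.44 Å, is longer than O7-H2, 1.16 Å. Take the oxygen that receives H4. The blind guess of 1.40 Å for H4-O6 at the saddle point was 0.04 Å too short. The nitrogen of the pyridone comes next: the guess of 1.30 Å for N2-H2 proved 0.04 Å too short.

What do the bond orders add? The breaking bonds show a bond order of 0.66 for N4-H4 and a bond order of 0.37 for N2-H2. The forming bonds show a bond order of 0.49 for O7-H2 and a bond order of 0.23 for H4-O6. In the pyridone ring you read a bond order of 1.38 for O6-C3. In the products you meet O7-H2 measuring 1.00 Å in the path's last minimum and H4-O6 measuring 1.01 Å at the product end of the path.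

How high does the barrier lie, then? The scale is gas-phase free energy (298 K and 1 atm, low modes after Grimme), from the reactant-side minimum, except where stated; at the reactant end the molecules lie together as a single complex. Both energies and geometries rest on OrbMol v2, a neural network potential. The step comes with a barrier of 1.3 kcal/mol. The blind forecast of 3.0 kcal/mol for the barrier was 1.7 kcal/mol too high. And where do the products lie? The calculation arrives at a reaction energy that comes to -1.4 kcal/mol between the path's two minima, with the products still together as one complex. At this level, and between these minima, the step is less downhill than the forecaster expected. The path began from a single initial conformer. The potential was built to copy ωB97M-V with def2-TZVPD. A shift fitted to DFT on steps of this kind lowered the energy of the saddle point by three tenths of a kcal/mol.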